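On seeing `[CH2:3]=[NH+:8][CH2-:2].C[C:9](C)=[CH:5]CC#N>>C[C:9]1(C)[CH2:3][NH:8][CH2:2][C@@H:5]1CC#N`, the forecaster reasoned that the unsubstituted dipole would be very reactive, since it had no stabilizing groups. The step drawn here, read from left to right, is a 1,3-dipolar cycloaddition of an azomethine ylide to an alkene. Partner A is `[CH2:3]=[NH+:8][CH2-:2]`, which bears C2, C3 and N8, and partner B is `C[C:9](C)=[CH:5]CC#N`, which bears C5 and C9.

As drawn, N8 stands between the end carbons C2 and C3 of partner A, with a formal positive charge on N8 and a formal negative charge on C2. In partner B, C9 carries two methyl groups, and C5 carries one hydrogen and a cyanomethyl chain. Two bonds form, C3-C9 and C2-C5. C3-N8 drops to a single bond, and C9-C5 drops to a single bond. The product as drawn contains a five-membered ring with one nitrogen in it.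

The forecaster expected the alkene to be unactivated by any conjugating group, yet mistakenly thought that its alkyl groups should help the main orbital interaction, which runs from the ylide's HOMO to the alkene's LUMO and is weakened by electron-donating alkyl groups. The forecaster reasoned that the reactive dipole would keep the barrier down, while the two methyl groups at C9 would push it up again. The two new bonds were expected to differ. Joining C3 to the fully substituted C9 should cost energy, and the forecaster reasoned that C3-C9 would stay long at the transition state. The forecaster expected C2-C5 to be considerably tighter at the less substituted C5. The forecaster reasoned that a reaction forming two sigma bonds would release a great deal of energy. The transition state should therefore come early, with both distances still remote from their single-bond values.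

The energy is the first point to take up. What follows is electronic energy at ωB97M-V/def2-TZVP on geometries from B3LYP-D3(BJ)/def2-SVP in the gas phase, with each barrier counted from the complex of the two partners, wherever nothing else is named. This step's numbers are for its exo transition state, which lies above the endo one. Keeping the structures of the saddle point and of the minima on both sides as B3LYP-D3(BJ)/def2-SVP gave them, the barrier in electronic energy above the complex of the two partners in the gas phase is 3.7 kcal/mol at B3LYP-D3(BJ)/def2-SVP, 5.7 kcal/mol at B3LYP/6-31G(d), 3.7 kcal/mol at PBE0-D3(BJ)/def2-TZVP, 5.8 kcal/mol at ωB97X-D/6-311+G(d,p) and 5.2 kcal/mol at ωB97M-V/def2-TZVP. The blind forecast of 11.0 kcal/mol for the barrier in electronic energy above the complex of the two partners at ωB97M-V/def2-TZVP//B3LYP-D3(BJ)/def2-SVP in the gas phase came out 5.8 kcal/mol too high. The step as a whole comes with a reaction energy of -68.3 kcal/mol in electronic energy between the minima at the two ends of the path at ωB97M-V/def2-TZVP//B3LYP-D3(BJ)/def2-SVP in the gas phase.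

The separate molecules have the HOMO of partner A at -4.3 eV at B3LYP-D3(BJ)/def2-SVP and the HOMO of partner B at -7.1 eV at B3LYP-D3(BJ)/def2-SVP. For the empty levels, the same calculation has the LUMO of partner A at 0.1 eV at B3LYP-D3(BJ)/def2-SVP and the LUMO of partner B at -0.1 eV at B3LYP-D3(BJ)/def2-SVP. On the frontier orbitals across the two molecules, the gap from the HOMO of partner A to the LUMO of partner B at B3LYP-D3(BJ)/def2-SVP, 4.2 eV, is smaller than the gap from the HOMO of partner B to the LUMO of partner A at B3LYP-D3(BJ)/def2-SVP, 7.2 eV.

The next question is what each molecule pays in deformation on the way to the saddle point. The electronic distortion energy of partner A at B3LYP-D3(BJ)/def2-SVP in the gas phase, 5.8 kcal/mol, and that of partner B, 6.0 kcal/mol, are about the same. Against this stands an electronic interaction energy of -13.0 kcal/mol between the two distorted partners at the transition state at B3LYP-D3(BJ)/def2-SVP in the gas phase.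

Now the geometry of the saddle point, one new bond at a time. The optimised structure has a C3-C9 distance of 2.45 Å at the transition state, and the forecast of 2.58 Å for C3-C9 came out 0.13 Å too long, which counts as a hit. The other new bond shows a C2-C5 distance of 2.54 Å, and the forecast of 2.22 Å for C2-C5 came out 0.32 Å too short. Set side by side, C3-C9 at the transition state, 2.45 Å, is shorter than C2-C5, 2.54 Å. The guess that C2-C5 would be the tighter of the two new bonds did not hold. For comparison, the product end of the path has a C3-C9 distance of 1.57 Å at the product end of the path and a C2-C5 distance of 1.54 Å.

How far have the bonds come by a second measure? The bond orders are of Wiberg's kind, in the IAO basis and the charges are IAO charges, at B3LYP-D3(BJ)/def2-SVP. The saddle point carries C3-C9 with a bond order of 0.24 at the transition state and C2-C5 with a bond order of 0.23. Within the two molecules, the bonds already present show C3-N8 with a bond order of 1.34, C9-C5 with a bond order of 1.61 and N8-C2 with a bond order of 1.35.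

The end carbons of partner A can be read in the same way. The atom C3 has -0.37 e on C3 at the reactant end of the path and -0.29 e on C3 at the transition state. Its counterpart has -0.37 e on C2 at the reactant end of the path and -0.30 e on C2 at the transition state. Between the molecules, partner A has given up 0.12 e of charge at the transition state, and partner B has taken up 0.12 e of charge at the transition state.

The two new bonds can also be followed separately. C3-C9 has covered 23% of the way to its product bond order at the transition state, and C2-C5 has covered 22% of the way to its product bond order. On average the two forming bonds stand at 23% of their change in bond order, with a synchronicity of 0.96 at the transition state. At the transition state, C3-C9 and C2-C5 are about equally far along. Along the path the bonds change in one stage. On where the saddle point stands along the path, the blind forecast that the transition state would be early holds: the saddle point is early.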